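`C[B:1](C)[O:2][C:7](c1ccoc1)=[CH2:3].C[CH:4]=[O:9]`

Two methyl groups on boron B1 and a furan ring on carbon C7 stand at the reacting atoms of the enolate, and a methyl group stands on carbon C4 of the aldehyde, in the reaction as drawn: `C[B:1](C)[O:2][C:7](c1ccoc1)=[CH2:3].C[CH:4]=[O:9]>>C[B:1](C)[O:9][C@H:4](C)[CH2:3][C:7](c1ccoc1)=[O:2]`. As drawn, from left to right, this step is an aldol addition of a boron enolate to an aldehyde over a ring of six in which boron passes from the enolate's oxygen to the aldehyde's. The enolate is the reactant on the left: O2 links B1 to C7, and C7 carries a double bond to the terminal methylene carbon C3. The furan ring is attached to C7 through a ring carbon that is not adjacent to the ring oxygen. The other reactant is acetaldehyde, with C4 as its carbonyl carbon and O9 as its carbonyl oxygen. The product side holds one molecule, a ketone whose carbonyl group is C7-O2. Two bonds are new there: C3-C4 forms, joining the methylene end of the enolate to the carbonyl carbon of the aldehyde, and B1-O9 forms, which puts the dimethylboron unit on the former aldehyde oxygen. O2-B1 breaks. Among the drawn bond orders, C7-O2 rises to a double bond, C3-C7 drops to a single bond, and O9-C4 drops to a single bond. C4 is a stereocentre in the product, drawn as one of its two configurations. In the product the furan ring stands on the ketone carbon C7. In this class two molecules become one; for both reaction energies the reactant side's energy is taken off the product side's: a difference between the separate, relaxed molecules of the two sides; energies, geometries and harmonic frequencies alike come from B3LYP-D3(BJ)/def2-SVP, gas phase; ideal gases, 1 atm for each species, 298.15 K: so the free energies are defined; the entropy term is the step's change of entropy times minus the temperature, and entropy that is lost gives that term a plus sign. The electronic reaction energy of this step, -31.2 kcal/mol, becomes -14.4 kcal/mol in free energy: the correction amounts to +16.8 kcal/mol. +13.4 kcal/mol is the entropy term by itself: two freely moving molecules have become one, which trades translation and rotation for vibration; beside the entropy term stands +3.4 kcal/mol of zero-point energy and thermal enthalpy. Over all 30,148 computed steps in which two molecules become one, whatever their class, none larger than 28 non-hydrogen atoms, the correction has a median of +18.1 kcal/mol, and four in five lie between +16.0 kcal/mol and +19.8 kcal/mol; where no class is known, the rule by the count of molecules serves: add 18.1 kcal/mol to the electronic reaction energy and keep a margin of 2.1 kcal/mol. That margin comes from the classes counted, most of them cycloadditions, and does not hold for every class: many steps that join two molecules add only about 15 kcal/mol. Among 70 counted steps of this class the median correction is +16.3 kcal/mol; +15.0 kcal/mol to +16.9 kcal/mol holds four in five; this step lies inside that range. Knowing the class sharpens the estimate: add 16.3 kcal/mol to the electronic reaction energy of a further step to reach the one in free energy, margin 1.3 kcal/mol, that range's farthest reach from its median, which covers at least four in five of the counted steps; a margin here is on the correction alone, not on the reaction energy's own accuracy. Worked on this step, the rule by the count of molecules gives -13.1 kcal/mol; the calculation has -14.4 kcal/mol; the two lie 1.3 kcal/mol apart, inside the count's margin of 2.1 kcal/mol. The class's rule on this step: -31.2 kcal/mol plus 16.3 kcal/mol gives -14.9 kcal/mol, which lies 0.5 kcal/mol from the computed -14.4 kcal/mol, inside the class's margin of 1.3 kcal/mol; the nearer estimate is the class's.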